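`C[C:8]1(C)[N:5]=[N:2][C:3]2(CCC2)[S:9]1`

The bonds C8-N5 and N2-C3 have to break in `C[C:8]1(C)[N:5]=[N:2][C:3]2(CCC2)[S:9]1>>C[C:8](C)=[S+:9][C-:3]1CCC1.[N:5]#[N:2]`, and none is drawn as forming. The reactant holds a five-membered ring of C8, N5, N2, C3 and S9. C8 carries two methyl groups, and C3 also belongs to a four-membered carbon ring, so the two rings share C3. N5 and N2 leave as dinitrogen, and N5-N2 rises to a triple bond. In the other product, C8-S9 gains double-bond character, S9 bears a formal positive charge and C3 a formal negative charge. As drawn, from left to right, this step is a loss of dinitrogen from a 2,5-dihydro-1,3,4-thiadiazole to a reactive thiocarbonyl ylide, which goes on to a thiirane in the Barton-Kellogg olefination.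

Two questions remain open. How high does the saddle point stand above the reactant? How far does that number differ from level to level? The saddle point and the minima on both sides were optimised at B3LYP-D3(BJ)/def2-SVP, the geometry's own level, and every other level is a single point on those geometries. What follows is electronic energy at B3LYP-D3(BJ)/def2-SVP in the gas phase wherever nothing else is named, with each barrier counted from the reactant at its lowest located minimum. The step has a barrier of 30.1 kcal/mol in electronic energy above the reactant at its lowest located minimum at B3LYP-D3(BJ)/def2-SVP in the gas phase.

The other levels are taken one functional after another, and within a functional one basis set after another. The first single point gives a barrier of 31.2 kcal/mol in electronic energy above the reactant at its lowest located minimum at B3LYP/6-31G(d)//B3LYP-D3(BJ)/def2-SVP in the gas phase. The next two levels share a functional and differ in basis set. The first of this pair gives a barrier of 36.0 kcal/mol in electronic energy above the reactant at its lowest located minimum at PBE0-D3(BJ)/def2-SVP//B3LYP-D3(BJ)/def2-SVP in the gas phase. The second of the pair gives a barrier of 32.6 kcal/mol in electronic energy above the reactant at its lowest located minimum at PBE0-D3(BJ)/def2-TZVP//B3LYP-D3(BJ)/def2-SVP in the gas phase. The remaining level carries another functional and gives a barrier of 34.8 kcal/mol in electronic energy above the reactant at its lowest located minimum at ωB97X-D/def2-TZVP//B3LYP-D3(BJ)/def2-SVP in the gas phase.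

What separates the two sides of the step at each level? The geometry's own level gives a 20.6 kcal/mol reaction energy in electronic energy between the separate, relaxed molecules of the two sides at B3LYP-D3(BJ)/def2-SVP in the gas phase. In the same sequence, the first single point gives a 19.3 kcal/mol reaction energy in electronic energy between the separate, relaxed molecules of the two sides at B3LYP/6-31G(d)//B3LYP-D3(BJ)/def2-SVP in the gas phase. The pair with the shared functional gives a 27.2 kcal/mol reaction energy in electronic energy between the separate, relaxed molecules of the two sides at PBE0-D3(BJ)/def2-SVP//B3LYP-D3(BJ)/def2-SVP in the gas phase and a 19.2 kcal/mol reaction energy in electronic energy between the separate, relaxed molecules of the two sides at PBE0-D3(BJ)/def2-TZVP//B3LYP-D3(BJ)/def2-SVP in the gas phase. The remaining level gives a 15.9 kcal/mol reaction energy in electronic energy between the separate, relaxed molecules of the two sides at ωB97X-D/def2-TZVP//B3LYP-D3(BJ)/def2-SVP in the gas phase.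

What remains is the size of each shift in the barrier, measured against the geometry's own level and taken in the same sequence. For the first single point, in electronic energy in the gas phase, the change from B3LYP-D3(BJ)/def2-SVP to B3LYP/6-31G(d)//B3LYP-D3(BJ)/def2-SVP raises the barrier, counted from the reactant at its lowest located minimum, by 1.1 kcal/mol. For the first level of the pair, in electronic energy in the gas phase, the change from B3LYP-D3(BJ)/def2-SVP to PBE0-D3(BJ)/def2-SVP//B3LYP-D3(BJ)/def2-SVP raises the barrier, counted from the reactant at its lowest located minimum, by 5.9 kcal/mol. For the second level of the pair, in electronic energy in the gas phase, the change from B3LYP-D3(BJ)/def2-SVP to PBE0-D3(BJ)/def2-TZVP//B3LYP-D3(BJ)/def2-SVP raises the barrier, counted from the reactant at its lowest located minimum, by 2.5 kcal/mol. For the remaining level, in electronic energy in the gas phase, the change from B3LYP-D3(BJ)/def2-SVP to ωB97X-D/def2-TZVP//B3LYP-D3(BJ)/def2-SVP raises the barrier, counted from the reactant at its lowest located minimum, by 4.7 kcal/mol.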